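`N#C[C@@H]1[N:1]2CC[C@H:2]12`

N1-H2 has to be made and C2-H2 has to be broken in the reaction `N#C[C@@H]1[N:1]2CC[C@H:2]12>>N#C[C@@H]1[NH+:1]2CC[C-:2]12`. This step is classed by the bonds that change in it: a hydrogen-nitrogen bond forms and a carbon-hydrogen bond breaks; the other members are steps that start from one molecule, taken from two public data sets and computed anew, that share this pattern. The sorting looks at the changing bonds and at which of them share an atom, at nothing beyond in the molecule; the members hold up to 9 non-hydrogen atoms. The reactant is a bicycle of five ring atoms. N1 and C2 are bonded to each other, and that bond is shared by a three-membered ring and a four-membered ring. The third atom of the three-membered ring is a carbon that carries one hydrogen and the cyano group, and it is bonded to both N1 and C2. The four-membered ring is completed by two methylene groups, which link N1 and C2 as a chain. N1 carries three bonds, all of them ring bonds: to C2, to the cyano-bearing carbon and to a methylene carbon; it bears neither hydrogen nor charge. C2 carries four bonds: to N1, to the cyano-bearing carbon, to the other methylene carbon and to H2. N1 and C2 are direct neighbours, so H2 passes from one atom of a bond to the other. In the product, N1 bears the former H2 and a positive charge, and C2 bears a negative charge. The geometries come from B3LYP-D3(BJ)/def2-SVP; the barriers, electronic energies in the gas phase, count from the minimum at the reactant end of the path. From B3LYP/def2-SVP to B3LYP-D3(BJ)/def2-SVP this step's barrier goes from 63.2 kcal/mol to 62.9 kcal/mol: by -0.3 kcal/mol. In its class, 223 steps computed alike, the same change comes to -0.2 kcal/mol in the median and to between -0.6 kcal/mol and +0.2 kcal/mol in eight of ten: this step lies inside that span. A small median move, -0.2 kcal/mol: what counts on a next step of this class computed alike is the allowance, 0.4 kcal/mol around the barrier at B3LYP/def2-SVP with the median added: it held in eight of ten or more of these steps. Taken as it is, this step's barrier at B3LYP/def2-SVP misses the one at B3LYP-D3(BJ)/def2-SVP by 0.3 kcal/mol; the sum with the median, 63.0 kcal/mol, is 0.1 kcal/mol off, within the allowance. This step is one of the 223 steps counted.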